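You have two molecules on the board, and the groups beside the reacting atoms can be read straight off them: `CC(=O)[N:2]=[C:3]=O.[H]/N=[CH:9]\N>>[H]/N=[C:9](\N)[C:3](=O)[NH:2]C(C)=O`. A class here gathers steps in which the same bonds change; in this step a carbon-carbon bond forms, a hydrogen-nitrogen bond forms, a carbon-hydrogen bond breaks and a carbon-nitrogen double bond becomes a single bond; its fellow members are steps that start from two molecules, from a public data set, recomputed here. In the steps of one class the same bonds change and the same ones share an atom; the members have at most 10 non-hydrogen atoms.

What is the molecule on the left? It is acetyl isocyanate. N2 bears the acetyl group, joined through its carbonyl carbon, which carries a methyl group. N2 also has a double bond to C3. You can see that C3 has just two neighbours, N2 and an oxygen, each joined by a double bond.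

And its partner? It is formamidine. C9 is the only carbon in this molecule, and it bears H9, an amino group and a double bond to an imine nitrogen that carries its own hydrogen.

Which bonds change? Between the two molecules, the new bond C3-C9 forms. H9 changes partners: C9-H9 breaks and N2-H9 forms. N2-C3 drops to a single bond.

What do the reacting atoms look like at the saddle point? N2, C3, C9 and H9 form a ring of four atoms there.

What is new in the product? C9 bears C3 where H9 stood, C3 is now a carbonyl carbon bearing C9 and N2, and N2 bears the former H9.

Barriers from the separated molecules, in electronic energy, in the gas phase, on geometries optimised at B3LYP-D3(BJ)/def2-SVP. From B3LYP/def2-SVP to B3LYP-D3(BJ)/def2-SVP this step's barrier goes from 69.2 kcal/mol to 64.7 kcal/mol: by -4.5 kcal/mol. Eight of ten of the 76 steps of its class computed alike show a move between -6.0 kcal/mol and -3.3 kcal/mol, with a median of -4.4 kcal/mol: this step lies inside that span. The barrier at B3LYP-D3(BJ)/def2-SVP of a next step computed alike is estimated by its barrier at B3LYP/def2-SVP with the class's median added, give or take 1.6 kcal/mol: the sum lay that near in eight of ten or more of the steps counted. For this step the sum of 69.2 kcal/mol and the median is 64.8 kcal/mol; the barrier at B3LYP-D3(BJ)/def2-SVP is 64.7 kcal/mol, 0.1 kcal/mol away, within the allowance; without the median the distance is 4.5 kcal/mol. This step is one of the 76 steps counted.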